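Question: what separates the two reaction energies of the step `CO[C:8](=[CH2:3])[CH2:9][O:4][C:1](C)=[S:6]>>CO[C:8]([CH2:3][S:6][C:1](C)=[O:4])=[CH2:9]`, and what margin belongs to each estimate on a further step of this kind?

The ring of atoms in which the bonds change consists of six atoms: S6, C1, O4, C9, C8 and C3. The step drawn here, read from left to right, is a [3,3] rearrangement of an O-allylic thiono compound to the S-allylic thiolo compound, drawn as one step. The reactant is the thiono compound: S6 is doubly bonded to C1, O4 links C1 to the methylene carbon C9, and C8 carries a double bond to the methylene end C3. The product is its isomer, the thiolo compound, in which S6 links C1 to C3. The bond S6-C3 forms and is new on the product side, while O4-C9 breaks and is gone. In the same step, C1-O4 rises to a double bond and S6-C1 drops to a single bond. On the carbon side of the ring, C9-C8 rises to a double bond and C8-C3 drops to a single bond. A methoxy group sits on C8 and a methyl group on C1, and C3 and C9 each bear two hydrogens.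

Both reaction energies are differences between the reactant and the product, each at its lowest located minimum, product side less reactant side; throughout this class one molecule becomes another; energies, geometries and harmonic frequencies alike come from B3LYP-D3(BJ)/def2-SVP, gas phase; free energies are for ideal gases at 298.15 K, each species at 1 atm. A correction of -0.9 kcal/mol leads from this step's reaction energy of -12.5 kcal/mol in electronic energy to -13.4 kcal/mol in free energy. The number of molecules stays the same, so translation and nearly all rotation carry over: the entropy term alone comes to -0.2 kcal/mol; the rest of the correction, -0.7 kcal/mol, is zero-point energy and thermal enthalpy. Over 14,077 computed steps of every class in which one molecule becomes another (up to 26 non-hydrogen atoms), the correction has a median of 0.0 kcal/mol, and four in five lie between -1.7 kcal/mol and +2.8 kcal/mol; for any such step of a class not counted here the electronic reaction energy stands as the estimate; margin 2.8 kcal/mol. -1.0 kcal/mol is the median correction of 344 counted steps of this one class; four in five of them lie from -1.8 kcal/mol to -0.2 kcal/mol; this step's own correction lies inside that range. For a further step of the class: take 1.0 kcal/mol off its electronic reaction energy to obtain the one in free energy; margin 0.8 kcal/mol, as far as that range reaches from the median; it is the correction's spread that the margin measures: how accurate the reaction energy is at this level is another matter. On this step the coarser rule adds nothing: -12.5 kcal/mol against -13.4 kcal/mol computed, 0.9 kcal/mol apart, inside the coarser rule's margin of 2.8 kcal/mol. The class's rule yields -12.5 kcal/mol less 1.0 kcal/mol, that is -13.5 kcal/mol, and leaves 0.1 kcal/mol to the computed -13.4 kcal/mol: inside the class's margin of 0.8 kcal/mol; of the two the class's rule lands nearer.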